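`Fc1ccc([C:6]#[N+:2][O-:5])cc1.COC(=O)[C:7]#[C:9]C(F)(F)F`

Take the bonds you have to make and break, and start with the two you have to make, C6-C9 and O5-C7, in this reaction: `Fc1ccc([C:6]#[N+:2][O-:5])cc1.COC(=O)[C:7]#[C:9]C(F)(F)F>>COC(=O)[c:7]1[o:5][n:2][c:6](-c2ccc(F)cc2)[c:9]1C(F)(F)F`. The step drawn here, read from left to right, is a 1,3-dipolar cycloaddition of a nitrile oxide to an alkyne.

What are you looking at on the left? One molecule is the nitrile oxide. Its chain runs C6, N2, O5: C6 is triple-bonded to N2, N2 carries a formal positive charge, and O5, singly bonded to N2, carries a formal negative charge. C6 also bears a phenyl ring with a fluorine para to C6. The other molecule is the alkyne, with C7 triple-bonded to C9. What sits on its two ends? C7 bears a methyl ester group, joined through the carbonyl carbon of the ester, and C9 bears a trifluoromethyl group.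

Now pair the ends. C6 of the nitrile oxide meets C9 of the alkyne, and O5 meets C7, so C6-C9 is a new bond and O5-C7 is a new bond. And what has to break? As drawn, no bond is lost outright. C6-N2 drops to a double bond, and C9-C7 drops to a double bond. N2-O5 is drawn as a single bond on both sides of the arrow. Where do these atoms stand at the saddle point? C6, N2, O5, C7 and C9 form a ring of five atoms there.

The product has a new five-membered ring, and N2 and O5 carry no formal charges in it. O5 now bears C7 as well as N2, C7 keeps the ester group, C9 keeps the trifluoromethyl group, and C6 keeps the fluorophenyl ring.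

Electronic energies in the gas phase, barriers from the separated molecules; both levels on geometries from B3LYP-D3(BJ)/def2-SVP. +3.7 kcal/mol: by so much this step's barrier moves from B3LYP-D3(BJ)/def2-SVP, 4.9 kcal/mol, to B3LYP-D3(BJ)/def2-TZVP, 8.6 kcal/mol. For that change the class's median is +2.8 kcal/mol over 117 steps computed alike; eight of ten lie between +2.1 kcal/mol and +3.7 kcal/mol; this step lies at the upper edge of that span. In eight of ten or more of these steps the class's median, added to the barrier at B3LYP-D3(BJ)/def2-SVP, gave the barrier at B3LYP-D3(BJ)/def2-TZVP to within 0.9 kcal/mol: on a next step of the class computed alike allow for that much. For this step too the sum came within the allowance: 7.7 kcal/mol, 0.9 kcal/mol from its barrier at B3LYP-D3(BJ)/def2-TZVP; with nothing added the two barriers lie 3.7 kcal/mol apart; this step is one of the 117 steps counted.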